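`Fc1cccc([C@@H:9]2[CH:7]=[CH:8][CH2:5][CH:1]=[CH:10]2)c1`

C9 carries a fluorinated phenyl ring and the hydrogen H9, and its two ring neighbours, C7 and C10, are alkene carbons. Across the six-membered ring stands C5, a methylene carbon that carries H5 and is flanked by the alkene carbons C8 and C1. The reaction as drawn is `Fc1cccc([C@@H:9]2[CH:7]=[CH:8][CH2:5][CH:1]=[CH:10]2)c1>>Fc1cccc(-[c:9]2[cH:7][cH:8][cH:5][cH:1][cH:10]2)c1.[H][H]`. The step drawn here, read from left to right, is a loss of dihydrogen from a cyclohexa-1,4-diene to an arene. Read from the structures, two bonds break, H9-C9 and C5-H5, and one bond forms, H9-H5, between hydrogens that start on opposite ends of the ring. The six ring carbons, C9, C7, C8, C5, C1 and C10, are drawn as an arene ring on the right, still joined to the fluorinated phenyl ring through C9.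

The saddle point of this step and the minima on both sides were optimised at B3LYP-D3(BJ)/def2-SVP; each further level below is a single point on those geometries. How high is the barrier at the geometry's own level, what does each further level give for it, and what becomes of the reaction energy? Barriers are counted from the reactant at its lowest located minimum; unless something else is named they are given in electronic energy, in the gas phase, at B3LYP-D3(BJ)/def2-SVP. For this step the calculation arrives at a barrier in electronic energy above the reactant at its lowest located minimum at B3LYP-D3(BJ)/def2-SVP in the gas phase that comes to 45.2 kcal/mol. For the two sides it gives a -5.2 kcal/mol reaction energy in electronic energy between the separate, relaxed molecules of the two sides at B3LYP-D3(BJ)/def2-SVP in the gas phase.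

The first single point gives a barrier in electronic energy above the reactant at its lowest located minimum at PBE0-D3(BJ)/def2-TZVP//B3LYP-D3(BJ)/def2-SVP in the gas phase that comes to 44.6 kcal/mol. For the two sides it gives a -2.3 kcal/mol reaction energy in electronic energy between the separate, relaxed molecules of the two sides at PBE0-D3(BJ)/def2-TZVP//B3LYP-D3(BJ)/def2-SVP in the gas phase. Going from B3LYP-D3(BJ)/def2-SVP to PBE0-D3(BJ)/def2-TZVP//B3LYP-D3(BJ)/def2-SVP, in electronic energy in the gas phase, moves the barrier, counted from the reactant at its lowest located minimum, by 0.6 kcal/mol, which counts as about the same.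

Two further single points share one density functional and differ in basis set. The first of the pair gives a barrier in electronic energy above the reactant at its lowest located minimum at M06-2X/6-311+G(d,p)//B3LYP-D3(BJ)/def2-SVP in the gas phase that comes to 49.5 kcal/mol. Its figure for the two sides is a -2.5 kcal/mol reaction energy in electronic energy between the separate, relaxed molecules of the two sides at M06-2X/6-311+G(d,p)//B3LYP-D3(BJ)/def2-SVP in the gas phase. Going from B3LYP-D3(BJ)/def2-SVP to M06-2X/6-311+G(d,p)//B3LYP-D3(BJ)/def2-SVP, in electronic energy in the gas phase, raises the barrier, counted from the reactant at its lowest located minimum, by 4.3 kcal/mol. The second of the pair gives a barrier in electronic energy above the reactant at its lowest located minimum at M06-2X/def2-TZVP//B3LYP-D3(BJ)/def2-SVP in the gas phase that comes to 49.1 kcal/mol. Its figure for the two sides is a -3.7 kcal/mol reaction energy in electronic energy between the separate, relaxed molecules of the two sides at M06-2X/def2-TZVP//B3LYP-D3(BJ)/def2-SVP in the gas phase. Going from B3LYP-D3(BJ)/def2-SVP to M06-2X/def2-TZVP//B3LYP-D3(BJ)/def2-SVP, in electronic energy in the gas phase, raises the barrier, counted from the reactant at its lowest located minimum, by 3.9 kcal/mol.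

The last single point gives a barrier in electronic energy above the reactant at its lowest located minimum at ωB97X-D/6-311+G(d,p)//B3LYP-D3(BJ)/def2-SVP in the gas phase that comes to 50.7 kcal/mol. For the two sides it gives a -0.6 kcal/mol reaction energy in electronic energy between the separate, relaxed molecules of the two sides at ωB97X-D/6-311+G(d,p)//B3LYP-D3(BJ)/def2-SVP in the gas phase. Going from B3LYP-D3(BJ)/def2-SVP to ωB97X-D/6-311+G(d,p)//B3LYP-D3(BJ)/def2-SVP, in electronic energy in the gas phase, raises the barrier, counted from the reactant at its lowest located minimum, by 5.5 kcal/mol.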